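`Cl[CH2:5]/[CH:8]=[CH:9]\[CH:3]=[CH2:7]>>Cl/[CH:5]=[CH:8]/[CH:9]=[CH:3]\[CH3:7]`

`c1ccc([CH2:5]/[CH:8]=[CH:9]\[CH:3]=[CH2:7])cc1>>c1ccc(/[CH:5]=[CH:8]/[CH:9]=[CH:3]\[CH3:7])cc1`

Read from left to right, both reactions drawn here are of one class: each is a [1,5]-sigmatropic hydrogen shift.

What stays the same in both reactions is the five-carbon chain C5, C8, C9, C3, C7 and the hydrogen H5 that moves along it. Each reactant is a conjugated diene: C8-C9 and C3-C7 are the double bonds, joined by the single bond C9-C3, while C5 is a saturated carbon attached to C8 and bearing H5. C7 is the terminal methylene carbon at the other end of the chain. In the chloro member and in the phenyl member alike, the bond H5-C5 breaks and the new bond H5-C7 forms. Along the chain, C5-C8 rises to a double bond, C9-C3 rises to a double bond, C8-C9 drops to a single bond, and C3-C7 drops to a single bond. The one group that differs sits on C5: a chlorine atom in the chloro member, a phenyl ring in the phenyl member. C5 is itself a reacting atom, the carbon that gives up H5, and the group stays bonded to it throughout. Each product is again a conjugated diene, with the group on the double-bonded carbon C5 and a methyl group, C7, at the other end of the chain.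

Each structure is the one optimised in the gas phase, with the solvent model added by a single-point calculation; for either member a barrier is the height above the reactant at its lowest located minimum; the kind of energy and the level stay the same throughout: electronic energy, at B3LYP-D3(BJ)/def2-SVP; at 1.0 kcal/mol or less a gap counts as too close to call.

In the gas phase the barrier is 33.1 kcal/mol for the chloro member and 31.1 kcal/mol for the phenyl member; between the two lies a gap of 2.0 kcal/mol, the phenyl member being the lower.

In a conductor-like polarizable continuum model of acetonitrile the calculation gives 33.9 kcal/mol for the chloro member and 31.2 kcal/mol for the phenyl member: the two lie 2.7 kcal/mol apart, and the phenyl member has the lower barrier.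

Set against the gas phase, the conductor-like model of acetonitrile moves the chloro member's barrier by +0.8 kcal/mol and the phenyl member's by +0.1 kcal/mol; taken as the phenyl member's barrier less the chloro member's, the gap is -2.0 kcal/mol in the gas phase and -2.7 kcal/mol in the conductor-like model of acetonitrile, a move of 0.7 kcal/mol.

Among 146 counted pairs that 105 reactions of the class form, the same change of medium moves a barrier by 0.4 kcal/mol in the median and a pair's gap by 0.2 kcal/mol, sizes without sign; eight of ten gaps move by 0.6 kcal/mol or less; among the 58 pairs with a called gap in the gas phase the order is the same in the conductor-like model of acetonitrile for 53, the other way round for none and too close to call for 5; this pair is one of those counted.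

Where a further pair of the class comes in, the estimate of the gap in the conductor-like model of acetonitrile is the gap in the gas phase, to within 0.6 kcal/mol in eight cases of ten; a single barrier is another matter: its median move, 0.4 kcal/mol, is at least twice the gap's, 0.2 kcal/mol; how true the continuum model is lies outside these numbers.

For this pair the gap's move is 0.7 kcal/mol: beyond the 0.6 kcal/mol that covers eight cases of ten; the order of the two holds, with the phenyl member the lower in the gas phase as in the conductor-like model of acetonitrile.

How often such an estimate holds was counted on some computed cases of the class; for further cases it may hold less often.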